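Exam question: follow the reaction `c1cc(C[C:6](Cc2ccoc2)=[O+:5][O-:9])co1>>c1cc(C[C:6]2(Cc3ccoc3)[O:9][O:5]2)co1` along its path from the reactant end to the product end.

Answer. The reacting carbon, C6, bears two methylene groups, and each methylene group leads on to a furan ring, joined there at a ring carbon that is not next to the ring oxygen. Each furan ring has five ring atoms, four carbons and one oxygen. The two arms are drawn alike, so C6 carries two identical substituents. Besides these, C6 is double-bonded to O5 on the left side of the arrow. O5 bears a formal positive charge and is bonded to O9, which bears a formal negative charge. O9 is bonded to O5 alone on that side, and C6 and O9 are not bonded there. On the right side of the arrow the formal charges are gone: C6 is bonded to both O5 and O9, and O5 and O9 are still bonded to each other. The drawn product therefore holds a three-membered ring of one carbon and two oxygens. The furan rings and the methylene groups are drawn alike on both sides.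

The step drawn here, read from left to right, is a closure of a carbonyl oxide to a dioxirane.

In the drawing, C6-O9 forms and C6-O5 drops to a single bond. Energies are given in electronic energy at B3LYP-D3(BJ)/def2-SVP in the gas phase, unless something else is named, and a barrier is counted from the minimum at the reactant end of the path. By bond order is meant the Wiberg bond order in the IAO basis.

Where does the transition state lie? The transition state lies at 5% of the stretch of the path in which the bonds change. The bond to look at is C6-O9: at 5% of the stretch of the path in which the bonds change the electronic energy at B3LYP-D3(BJ)/def2-SVP in the gas phase is 23.3 kcal/mol above the minimum at the reactant end of the path, with C6-O9 at 2.03 Å (bond order 0.36).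

How high is the barrier? The climb comes out as a 23.3 kcal/mol barrier in electronic energy above the minimum at the reactant end of the path at B3LYP-D3(BJ)/def2-SVP in the gas phase, with a 21.3 kcal/mol barrier in electronic energy above the minimum at the reactant end of the path at ωB97M-V/def2-TZVP//B3LYP-D3(BJ)/def2-SVP in the gas phase beside it.

How far has the bond change come at the transition state? Judged by how far the bond change has come at the transition state, 9% (under 40% early, over 60% late), the transition state is early; the per cent of the stretch says where it lies on the way, which is another measure. The path runs in one stage.

At what point of the stretch is C6-O9 half changed? C6-O9 is half changed at 41% of the stretch of the path in which the bonds change. C6-O9 is again the bond to look at: at 51% of the stretch of the path in which the bonds change the electronic energy at B3LYP-D3(BJ)/def2-SVP in the gas phase is 13.7 kcal/mol above the minimum at the reactant end of the path, with C6-O9 at 1.77 Å (bond order 0.68). At 51% of that stretch the path is not yet at its end: the energy there lies 34.1 kcal/mol above the minimum at the product end of the path. The calculation gives a -20.4 kcal/mol reaction energy in electronic energy between the minima at the two ends of the path at B3LYP-D3(BJ)/def2-SVP in the gas phase.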